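`C[Si](C)(C)[C:4]1=[C:1](C)[CH2:8][O:6][C:3](=O)[CH2:7]1>>C[Si](C)(C)[C:4]([C:1](C)=[CH2:8])=[CH2:7].O=[C:3]=[O:6]`

`C[C:1]1=[C:4](F)[CH2:7][C:3](=O)[O:6][CH2:8]1>>C[C:1]([C:4](F)=[CH2:7])=[CH2:8].O=[C:3]=[O:6]`

Read from left to right, both reactions drawn here are of one class: each is a retro-hetero-Diels-Alder loss of carbon dioxide from a 3,6-dihydro-2-pyranone to a diene.

The two reactants differ at one position: C4 bears a trimethylsilyl group in the trimethylsilyl member and a fluoro group in the fluoro member. Each reactant is a six-membered cyclic ester. The ring runs through C1, C8, O6, C3, C7 and C4, with O6 as the ring oxygen and a carbonyl oxygen on C3. C4 and C1 are joined by the ring double bond, and C1 carries a methyl group. C7 and C8 are the two ring methylene carbons. In both reactions C7-C3 breaks and C8-O6 breaks, and no new bond joins atoms that were apart in the reactant. C7-C4 rises to a double bond, C1-C8 rises to a double bond, O6-C3 rises to a double bond, and C4-C1 drops to a single bond. The varied group stands on C4, an atom in neither broken bond, and C4 is bonded directly to C7, one end of the breaking C7-C3 bond. The ring opens into two products: carbon dioxide, built from C3, O6 and the carbonyl oxygen, and a diene with the chain C7, C4, C1, C8, which keeps the varied group on C4 and the methyl group on C1.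

For either member a barrier is the height above the reactant at its lowest located minimum; the energies at both levels rest on the geometries optimised at B3LYP-D3(BJ)/def2-SVP; the numbers compared are electronic energies in the gas phase; a gap is called only where it is larger than 1.0 kcal/mol.

The trimethylsilyl member comes to a barrier of 40.3 kcal/mol at B3LYP-D3(BJ)/def2-SVP, the fluoro member to one of 38.5 kcal/mol, a gap of 1.8 kcal/mol with the fluoro member as the lower.

At B3LYP-D3(BJ)/def2-TZVP one finds a barrier of 38.0 kcal/mol for the trimethylsilyl member and of 35.8 kcal/mol for the fluoro member: the fluoro member has the lower barrier, by 2.2 kcal/mol.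

With the change of level the trimethylsilyl member's barrier moves by -2.3 kcal/mol and the fluoro member's by -2.7 kcal/mol; taken as the fluoro member's barrier less the trimethylsilyl member's, the gap is -1.8 kcal/mol at B3LYP-D3(BJ)/def2-SVP and -2.2 kcal/mol at B3LYP-D3(BJ)/def2-TZVP, a move of 0.4 kcal/mol.

Taking the counted pairs of the class together, 387 pairs of 306 reactions, by size, the median move is 3.0 kcal/mol for a barrier and 0.4 kcal/mol for a gap, and eight gaps of ten move by 0.8 kcal/mol or less; counted over the 267 pairs whose gap is called at B3LYP-D3(BJ)/def2-SVP: the same order at B3LYP-D3(BJ)/def2-TZVP in 244, the other order in none, too close to call in 23; this pair is among those counted.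

Where a further pair of the class comes in, the estimate of the gap at B3LYP-D3(BJ)/def2-TZVP is the gap at B3LYP-D3(BJ)/def2-SVP, to within 0.8 kcal/mol in eight cases of ten; the barriers themselves move at least twice as far: 3.0 kcal/mol in the median against 0.4 kcal/mol; these numbers are on the change of level alone, not on how true either level is.

This pair's gap moves by 0.4 kcal/mol, within the allowance of 0.8 kcal/mol; and the order stands: the lower barrier is the fluoro member's at B3LYP-D3(BJ)/def2-SVP and at B3LYP-D3(BJ)/def2-TZVP.

How often such an estimate holds was counted on some computed cases of the class; for further cases it may hold less often.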